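Take `C[C@:5]1(C2CCC2)[CH2:1][N:6]1[N:7]=O>>C[C:5](C1CCC1)=[CH2:1].O=[N+:7]=[N-:6]`: two bonds have to break, C5-N6 and C1-N6. Nothing has to be joined between atoms that start apart. C5-C1 rises to a double bond, and N6-N7 rises to a double bond. The starting material holds a three-membered ring of C5, C1 and N6. C5 carries a methyl group and a cyclobutyl ring, C1 is a methylene end, and N6 carries N7, which bears the oxygen. On the product side, C5 and C1 make up the alkene, while N6, N7 and the oxygen leave as one small molecule. As drawn, from left to right, this step is a cheletropic loss of nitrous oxide from an N-nitrosoaziridine.

The saddle point and the minima on both sides were optimised at B3LYP-D3(BJ)/def2-SVP, and every other level here is a single point on those structures. As someone who has to plan around a number like this, I want to ask two things. What does each change of level do to the barrier? How high is the barrier at each level? For everything that comes next, barriers are counted from the reactant at its lowest located minimum; unless something else is named they are given in electronic energy, in the gas phase, at B3LYP-D3(BJ)/def2-SVP.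

Begin with the basis set changed and the functional kept. Set against B3LYP-D3(BJ)/def2-SVP, B3LYP-D3(BJ)/6-31G(d)//B3LYP-D3(BJ)/def2-SVP lowers the barrier, counted from the reactant at its lowest located minimum, by 2.9 kcal/mol, both in electronic energy in the gas phase. Now change the functional and keep the basis set of the geometry. Set against B3LYP-D3(BJ)/def2-SVP, ωB97X-D/def2-SVP//B3LYP-D3(BJ)/def2-SVP raises the barrier, counted from the reactant at its lowest located minimum, by 6.7 kcal/mol, both in electronic energy in the gas phase. With that second functional, two further basis sets remain. Set against B3LYP-D3(BJ)/def2-SVP, ωB97X-D/6-311+G(d,p)//B3LYP-D3(BJ)/def2-SVP raises the barrier, counted from the reactant at its lowest located minimum, by 2.9 kcal/mol, both in electronic energy in the gas phase. The final change is this one: set against B3LYP-D3(BJ)/def2-SVP, ωB97X-D/def2-TZVP//B3LYP-D3(BJ)/def2-SVP raises the barrier, counted from the reactant at its lowest located minimum, by 3.3 kcal/mol, both in electronic energy in the gas phase.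

Now the barriers themselves, in the same order. The level of the structures gives a barrier in electronic energy above the reactant at its lowest located minimum at B3LYP-D3(BJ)/def2-SVP in the gas phase that comes to 21.2 kcal/mol. Its partner with the other basis set has a barrier in electronic energy above the reactant at its lowest located minimum at B3LYP-D3(BJ)/6-31G(d)//B3LYP-D3(BJ)/def2-SVP in the gas phase that comes to 18.3 kcal/mol. The second functional opens with a barrier in electronic energy above the reactant at its lowest located minimum at ωB97X-D/def2-SVP//B3LYP-D3(BJ)/def2-SVP in the gas phase that comes to 27.9 kcal/mol. The next basis set brings a barrier in electronic energy above the reactant at its lowest located minimum at ωB97X-D/6-311+G(d,p)//B3LYP-D3(BJ)/def2-SVP in the gas phase that comes to 24.1 kcal/mol. The series closes with a barrier in electronic energy above the reactant at its lowest located minimum at ωB97X-D/def2-TZVP//B3LYP-D3(BJ)/def2-SVP in the gas phase that comes to 24.5 kcal/mol.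

What about the products against the starting material? The level of the structures gives a -20.6 kcal/mol reaction energy in electronic energy between the separate, relaxed molecules of the two sides at B3LYP-D3(BJ)/def2-SVP in the gas phase. Its partner has a -19.7 kcal/mol reaction energy in electronic energy between the separate, relaxed molecules of the two sides at B3LYP-D3(BJ)/6-31G(d)//B3LYP-D3(BJ)/def2-SVP in the gas phase. The second functional opens with a -15.1 kcal/mol reaction energy in electronic energy between the separate, relaxed molecules of the two sides at ωB97X-D/def2-SVP//B3LYP-D3(BJ)/def2-SVP in the gas phase. The next basis set brings a -17.7 kcal/mol reaction energy in electronic energy between the separate, relaxed molecules of the two sides at ωB97X-D/6-311+G(d,p)//B3LYP-D3(BJ)/def2-SVP in the gas phase. The series closes with a -21.6 kcal/mol reaction energy in electronic energy between the separate, relaxed molecules of the two sides at ωB97X-D/def2-TZVP//B3LYP-D3(BJ)/def2-SVP in the gas phase.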